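The forecaster thought of charge on seeing this reaction: `c1c(=O)c(c(C)n(c1)CC[C@H]1Cc2c(O1)c(C)c(C)c(OC(C[N:5](C)CCC[CH2:6][Br:9])=O)c2C)O>>c1(c(=O)ccn(CC[C@@H]2Oc3c(c(C)c(OC(C[N+:5]4([CH2:6]CCC4)C)=O)c(C)c3C)C2)c1C)O.[Br-:9]`

As drawn, the step is a cyclisation in which an amine drives out bromide from its own chain. In the reactant a chain of four carbons runs from N5 to C6, and C6 carries Br9. In the product N5 bears a positive charge inside a five-membered ring, and Br9 is a bromide anion. N5-C6 forms and C6-Br9 breaks.

What should the barrier depend on? The forecaster reasoned that two neutral ends would become a separated cation and anion. It reasoned that nothing around the molecule would ease the developing charges. It expected charge separation to be costly until the new bond was largely made, and it thought that the transition state should lie late.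

The forecaster then weighed smaller effects. It reasoned that only a few rotors would be frozen, so the free energy barrier should sit close to the electronic one. The tether was expected to bend the attack of the nitrogen, at some added cost. The forecaster thought the ester carbonyl would make the amine a slightly poorer nucleophile. It argued that the same polar group might also give electrostatic help to the growing charges. Bromide should be a good leaving group and should keep the barrier down.

What should the two changing bonds look like? The forecaster expected a late, ion-pair-like structure with C6-Br9 substantially stretched. It expected N5-C6 to be clearly longer than in the product. It also reasoned that this bond should be well developed, because the short tether should bring the nitrogen in close.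

How high is the step? Behind both geometries and energies stands the neural network potential OrbMol v2. Throughout, barriers start from the starting minimum, as gas-phase free energy (low modes after Grimme, 298 K, 1 atm), unless said otherwise. The computation shows a barrier that comes to 26.8 kcal/mol. The blind forecast of 24.0 kcal/mol for the barrier lies 2.8 kcal/mol under the calculated value. The path was traced from a single starting conformer.

What separates the two sides of the step? Here the computation gives a 6.8 kcal/mol reaction energy between the two end minima, the products lying together as an ion pair.

What bonding does the saddle point show? GFN2-xTB supplied the Wiberg bond orders. The computed structure has N5-C6 with a bond order of 0.36 at the transition state and C6-Br9 with a bond order of 0.51.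

Now the bond to bromine. The computed structures show C6-Br9 measuring 1.96 Å at the path's start and C6-Br9 at 2.54 Å in the transition state. The forecast of 2.55 Å for C6-Br9 is 0.01 Å longer than the calculated value.

The forming bond comes next. The computed structures show N5-C6 of length 2.00 Å in the transition structure and N5-C6 at 1.54 Å at the product end. The blind guess of 2.05 Å for N5-C6 in the transition structure is 0.05 Å longer than the calculated value. The potential imitates ωB97M-V/def2-TZVPD. The reaction energy is uphill only because nothing solvates the ions in the gas phase: in a polar solvent such a ring closure runs downhill, to the ammonium salt.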